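`CC[S:1]([CH2:3][CH3:8])=[N:6]S(=O)(=O)c1ccc(F)cc1`

Two ethyl groups sit on sulfur S1 of the starting sulfilimine, and the same sulfur carries N6 by a double bond, with N6 bearing a sulfonyl group whose benzene ring has a fluorine opposite that group: `CC[S:1]([CH2:3][CH3:8])=[N:6]S(=O)(=O)c1ccc(F)cc1>>[CH2:8]=[CH2:3].CC[S:1][NH:6]S(=O)(=O)c1ccc(F)cc1`. The step drawn here, read from left to right, is a syn elimination of a sulfilimine over five centres, the nitrogen taking the beta hydrogen, giving an alkene and a sulfenamide. The two ethyl groups on S1 are alike as drawn, and the labels mark one of them. C3 is its methylene carbon, joined directly to S1, and C8 is its methyl carbon, next along the chain, which carries H8 among its three hydrogens. Nitrogen N6 has two neighbours in the drawing, S1 and the sulfonyl sulfur with its two oxygens, and it bears no hydrogen. H8 is the atom that moves: the bond H8-C8 breaks, and the N-H bond H8-N6 forms. C3-S1 breaks as well, which takes the labelled ethyl group off sulfur. C8-C3 rises to a double bond, and these two carbons leave as ethene, `[CH2:8]=[CH2:3]`. The other product is the sulfenamide `CC[S:1][NH:6]S(=O)(=O)c1ccc(F)cc1`: S1 now bears its remaining ethyl group and a single bond to N6, and N6 bears the former H8 along with the sulfonyl group. Electronic energies in the gas phase, barriers from the reactant at its lowest located minimum; both levels on geometries from B3LYP-D3(BJ)/def2-SVP. This step's barrier is 23.2 kcal/mol at B3LYP-D3(BJ)/def2-SVP and 34.8 kcal/mol at ωB97M-V/def2-TZVP: it moves by +11.6 kcal/mol. The median move among 95 steps of its class computed alike is +11.3 kcal/mol; the middle eight tenths reach from +9.9 kcal/mol to +12.2 kcal/mol: this step lies inside that span. The class's median added to the barrier at B3LYP-D3(BJ)/def2-SVP estimates the barrier at ωB97M-V/def2-TZVP for a next step computed alike, 1.4 kcal/mol being the allowance: in the class itself that held for eight of ten or more of the steps. Before anything is added, this step's two barriers stand 11.6 kcal/mol apart; the sum with the median, 34.5 kcal/mol, is 0.3 kcal/mol off, within the allowance. This step is itself among the 95 steps counted.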